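Two bonds have to break in `C[C@@H:8]1[C:7](C(=O)C(F)(F)F)=[CH:1][CH2:9][S:5]1(=O)=O>>C/[CH:8]=[C:7](\C(=O)C(F)(F)F)[CH:1]=[CH2:9].O=[S:5]=O`: C8-S5 and C9-S5. Both end at S5, which leaves with its two oxygen atoms. The ring of the reactant is five-membered and runs from S5 through C8, C7, C1 and C9 back to S5. C8 carries the methyl group and one hydrogen, C9 carries two hydrogens, and C7 carries the carbonyl group with its trifluoromethyl group. On the carbon chain that remains, C8-C7 rises to a double bond and C1-C9 rises to a double bond, while C7-C1 drops to a single bond. C9 ends as a methylene end, and the methyl group stays on C8. As drawn, from left to right, this step is a cheletropic loss of sulfur dioxide from a 3-sulfolene to a diene.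

The saddle point of this step and the minima on both sides were optimised at B3LYP-D3(BJ)/def2-SVP, and every other level named here is a single point on those geometries. How high does the saddle point lie above the reactant? How far does that number differ from level to level? And what does the reaction energy come to at each level? What follows is electronic energy at B3LYP-D3(BJ)/def2-SVP in the gas phase wherever nothing else is named, with each barrier counted from the reactant at its lowest located minimum.

At B3LYP-D3(BJ)/def2-SVP, in electronic energy, the D3(BJ) dispersion term moves the barrier, counted from the reactant at its lowest located minimum, by 0.5 kcal/mol, which counts as about the same. With the dispersion term kept and the basis set changed, going from B3LYP-D3(BJ)/def2-SVP to B3LYP-D3(BJ)/6-31G(d)//B3LYP-D3(BJ)/def2-SVP, in electronic energy in the gas phase, raises the barrier, counted from the reactant at its lowest located minimum, by 3.1 kcal/mol. With functional and basis set both changed, going from B3LYP-D3(BJ)/def2-SVP to M06-2X/def2-TZVP//B3LYP-D3(BJ)/def2-SVP, in electronic energy in the gas phase, raises the barrier, counted from the reactant at its lowest located minimum, by 11.6 kcal/mol. With another such change, going from B3LYP-D3(BJ)/def2-SVP to PBE0-D3(BJ)/def2-TZVP//B3LYP-D3(BJ)/def2-SVP, in electronic energy in the gas phase, raises the barrier, counted from the reactant at its lowest located minimum, by 12.7 kcal/mol.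

What are the barriers themselves, level by level, in the same order? In the calculation, with the saddle point and the minima on both sides kept as optimised at B3LYP-D3(BJ)/def2-SVP, the barrier in electronic energy above the reactant at its lowest located minimum in the gas phase comes to 21.1 kcal/mol at B3LYP-D3(BJ)/def2-SVP, 20.6 kcal/mol at B3LYP/def2-SVP, 24.2 kcal/mol at B3LYP-D3(BJ)/6-31G(d), 32.7 kcal/mol at M06-2X/def2-TZVP and 33.7 kcal/mol at PBE0-D3(BJ)/def2-TZVP.

Now the reaction energies, taken in the same order of levels. The loss of sulfur dioxide from the ring carries a reaction energy of 12.6 kcal/mol in electronic energy between the separate, relaxed molecules of the two sides at B3LYP-D3(BJ)/def2-SVP in the gas phase. Next come a reaction energy of 4.8 kcal/mol in electronic energy between the separate, relaxed molecules of the two sides at B3LYP/def2-SVP//B3LYP-D3(BJ)/def2-SVP in the gas phase and a reaction energy of 15.9 kcal/mol in electronic energy between the separate, relaxed molecules of the two sides at B3LYP-D3(BJ)/6-31G(d)//B3LYP-D3(BJ)/def2-SVP in the gas phase. The remaining two entries are a reaction energy of 20.6 kcal/mol in electronic energy between the separate, relaxed molecules of the two sides at M06-2X/def2-TZVP//B3LYP-D3(BJ)/def2-SVP in the gas phase and a reaction energy of 29.2 kcal/mol in electronic energy between the separate, relaxed molecules of the two sides at PBE0-D3(BJ)/def2-TZVP//B3LYP-D3(BJ)/def2-SVP in the gas phase.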